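`N#C[C:1]1(C#N)[CH2:5][N:9]1c1ccc(C(=O)C(F)(F)F)cc1`

I start with what sits on the reacting atoms. C1 carries two cyano groups. C5 is a plain methylene. N9 carries an aryl ring, and that ring has a trifluoroacetyl group in the para position. The ring as drawn has three atoms.

Here is the reaction: `N#C[C:1]1(C#N)[CH2:5][N:9]1c1ccc(C(=O)C(F)(F)F)cc1>>N#C[C-:1](C#N)[N+:9](c1ccc(C(=O)C(F)(F)F)cc1)=[CH2:5]`.

As drawn, from left to right, this step is a ring opening of an aziridine to an azomethine ylide.

So C1-C5 breaks, and N9-C5 rises to a double bond. No other bond changes. I commit to that picture.

What height should this have? From the structures one would expect the two cyano groups to spread the negative charge at C1. The forecaster mistakenly reasoned that the aryl ring would share the positive charge at N9, which has a full octet and cannot pass that charge into the aryl ring by resonance. On that premise, the trifluoroacetyl group would weaken that sharing somewhat. The forecaster argued that breaking a single bond with no new bond forming would still carry a real price. The forecaster expected the product to lie above the ring, since separating charge inside one molecule should cost more than opening the ring gives back.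

Now I need a number, and I fix the convention first. The level is ωB97M-V/def2-TZVP//B3LYP-D3(BJ)/def2-SVP in the gas phase and the energies are given in electronic energy, unless something else is named; a barrier is counted from the reactant at its lowest located minimum.

I take the height of the climb. The calculation gives a barrier in electronic energy above the reactant at its lowest located minimum at ωB97M-V/def2-TZVP//B3LYP-D3(BJ)/def2-SVP in the gas phase that comes to 33.5 kcal/mol.

The blind forecast of 30.0 kcal/mol for the barrier in electronic energy above the reactant at its lowest located minimum at ωB97M-V/def2-TZVP//B3LYP-D3(BJ)/def2-SVP in the gas phase came out 3.5 kcal/mol too low.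

That is bare electronic energy, so I go through the other kinds one at a time. Zero-point energy is the vibrational energy that a molecule keeps even at absolute zero. With that term included, I have a barrier in electronic energy with zero-point energy above the reactant at its lowest located minimum at ωB97M-V/def2-TZVP//B3LYP-D3(BJ)/def2-SVP in the gas phase that comes to 32.1 kcal/mol. Enthalpy is next, and I write down a barrier in enthalpy above the reactant at its lowest located minimum at ωB97M-V/def2-TZVP//B3LYP-D3(BJ)/def2-SVP in the gas phase that comes to 32.1 kcal/mol. Free energy comes after that, as a barrier in free energy (harmonic, 1 atm) above the reactant at its lowest located minimum at ωB97M-V/def2-TZVP//B3LYP-D3(BJ)/def2-SVP in the gas phase that comes to 31.9 kcal/mol. The low modes get their own treatment, and there I find a barrier in free energy (low modes after Grimme, 1 atm) above the reactant at its lowest located minimum at ωB97M-V/def2-TZVP//B3LYP-D3(BJ)/def2-SVP in the gas phase that comes to 31.9 kcal/mol. The standard state is the last switch. For the harmonic case I note a barrier in free energy (harmonic, 1 M) above the reactant at its lowest located minimum at ωB97M-V/def2-TZVP//B3LYP-D3(BJ)/def2-SVP in the gas phase that comes to 31.9 kcal/mol. For the treated low modes I note a barrier in free energy (low modes after Grimme, 1 M) above the reactant at its lowest located minimum at ωB97M-V/def2-TZVP//B3LYP-D3(BJ)/def2-SVP in the gas phase that comes to 31.9 kcal/mol.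

Now I keep the geometries and change the method. With the saddle point and the minima on both sides kept as optimised at B3LYP-D3(BJ)/def2-SVP, the barrier in electronic energy above the reactant at its lowest located minimum in the gas phase comes to 25.1 kcal/mol at B3LYP-D3(BJ)/def2-SVP, 26.2 kcal/mol at B3LYP/6-31G(d), 33.6 kcal/mol at M06-2X/def2-TZVP, 31.3 kcal/mol at ωB97X-D/def2-SVP and 33.5 kcal/mol at ωB97M-V/def2-TZVP.

I take the shifts one by one. Set against B3LYP-D3(BJ)/def2-SVP, B3LYP/6-31G(d)//B3LYP-D3(BJ)/def2-SVP raises the barrier, counted from the reactant at its lowest located minimum, by 1.1 kcal/mol, both in electronic energy in the gas phase. Next, set against B3LYP-D3(BJ)/def2-SVP, ωB97X-D/def2-SVP//B3LYP-D3(BJ)/def2-SVP raises the barrier, counted from the reactant at its lowest located minimum, by 6.2 kcal/mol, both in electronic energy in the gas phase. Then, set against B3LYP-D3(BJ)/def2-SVP, M06-2X/def2-TZVP//B3LYP-D3(BJ)/def2-SVP raises the barrier, counted from the reactant at its lowest located minimum, by 8.5 kcal/mol, both in electronic energy in the gas phase.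

Last question: where does the step lead? The open ylide is the end of the path.

I find a reaction energy in electronic energy between the minima at the two ends of the path at ωB97M-V/def2-TZVP//B3LYP-D3(BJ)/def2-SVP in the gas phase that comes to 9.0 kcal/mol.

The separate molecules show a reaction energy in electronic energy between the separate, relaxed molecules of the two sides at ωB97M-V/def2-TZVP//B3LYP-D3(BJ)/def2-SVP in the gas phase that comes to 9.0 kcal/mol.

The geometry's own method yields a reaction energy in electronic energy between the minima at the two ends of the path at B3LYP-D3(BJ)/def2-SVP in the gas phase that comes to 1.3 kcal/mol.

The blind forecast of 15.0 kcal/mol for the reaction energy in electronic energy between the separate, relaxed molecules of the two sides at ωB97M-V/def2-TZVP//B3LYP-D3(BJ)/def2-SVP in the gas phase came out 6.0 kcal/mol too high.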